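The groups on and next to the reacting atoms can be read straight from the drawing: `C[c:7]1[cH:6][cH:9]c(=O)o[cH:4]1.O=[N+]([O-])c1ccc([C:2]#[CH:3])cc1>>C[C:7]1=[CH:6][C@H:9]2C(=O)O[C@@H:4]1[CH:3]=[C:2]2c1ccc([N+](=O)[O-])cc1`.

The step drawn here, read from left to right, is a Diels-Alder reaction of a 2-pyrone with an alkyne.

The left side holds two molecules. The pyrone `Cc1ccc(=O)oc1` is a six-membered ring of five carbons and one oxygen, a cyclic ester with a methyl group on the ring. The alkyne `C#Cc1ccc([N+](=O)[O-])cc1` is a benzene ring with a nitro group and, opposite it, a carbon-carbon triple bond with a hydrogen at its end.

In the pyrone, C9 carries one hydrogen and stands next to the carbonyl carbon, while C4 carries one hydrogen and stands next to the ring oxygen. The methyl group sits on C7, the neighbour of C4, and C6, between C7 and C9, carries a hydrogen. In the alkyne, C2 carries the nitrophenyl group and C3 carries a hydrogen.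

The right side is one molecule, `C[C:7]1=[CH:6][C@H:9]2C(=O)O[C@@H:4]1[CH:3]=[C:2]2c1ccc([N+](=O)[O-])cc1`: a new six-membered ring of carbons, spanned by a two-atom ester bridge. Two bonds form. C9-C2 joins the ring carbon next to the carbonyl to the alkyne carbon with the nitrophenyl group, and C4-C3 joins the ring carbon next to the oxygen to the alkyne carbon with the hydrogen. No bond breaks.

With the double bonds of the pyrone written out, C9-C6 and C7-C4 are double and C6-C7 is single. In the product, C9-C6 and C7-C4 are single bonds, C6-C7 is a double bond, and C2-C3 is a double bond in place of the triple bond.

A reaction energy is the difference between the separate, relaxed molecules of the two sides; the geometries come from B3LYP-D3(BJ)/def2-SVP and stay the same at both levels; all energies are electronic energies in the gas phase.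

At M06-2X/def2-TZVP this step's reaction energy is -36.2 kcal/mol; at ωB97M-V/def2-TZVP it is -41.2 kcal/mol; the shift is -5.0 kcal/mol.

In this class, with 389 steps counted, the median shift is -4.9 kcal/mol and eight of ten fall between -5.9 kcal/mol and -4.3 kcal/mol; this step is among those counted and lies inside that span.

With a further step of this class in hand, take 4.9 kcal/mol off the value at M06-2X/def2-TZVP, and the result estimates that step's reaction energy at ωB97M-V/def2-TZVP, usually to within 1.0 kcal/mol, that span's farthest reach from its median; it is the shift's spread that the margin measures: how near either level comes to the true value is another matter.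

Applied to this step, the rule turns -36.2 kcal/mol into -41.1 kcal/mol (less 4.9 kcal/mol); at ωB97M-V/def2-TZVP the calculation gives -41.2 kcal/mol; the two values lie 0.1 kcal/mol apart, inside the margin.

How often such an estimate holds was counted on some computed cases of the class; for further cases it may hold less often.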